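In the reactant `CCC[C@H:5](C(C)C)[C:8](=O)[CH:3]=[N+:6]=[N-:7]`, the carbonyl carbon C8 is flanked by two carbons, C5 and C3. C5 is a stereocentre that bears a hydrogen, a propyl chain and an isopropyl group. C3 bears one hydrogen and the diazo unit, in which N6 carries the formal positive charge and N7 the formal negative charge; the molecule is a diazo ketone. The other side of the step holds two molecules: the ketene `CCC[C@H:5](C(C)C)[CH:3]=[C:8]=O` and molecular nitrogen, `[N:6]#[N:7]`. As drawn, from left to right, this step is a Wolff rearrangement. On the product side, C5 is joined to C3 by a new bond, and C5-C8 is lost: C5 passes from C8 to C3. C3-N6 breaks as well, which releases N6 and N7 as a separate diatomic molecule. N6-N7, drawn double in the reactant, is a triple bond in that molecule. Both formal charges of the diazo unit are gone, and each product is drawn as a neutral molecule with uncharged atoms. C8-C3 rises to a double bond, and C8 then stands between C3 and the oxygen, double-bonded to each. A reaction energy is the difference between the separate, relaxed molecules of the two sides; one set of geometries, optimised at B3LYP-D3(BJ)/def2-SVP, serves both levels; the comparison is of electronic energies in the gas phase. For this step the calculation gives a reaction energy of -21.7 kcal/mol at B3LYP-D3(BJ)/def2-SVP and of -28.3 kcal/mol at B3LYP-D3(BJ)/def2-TZVP: the reaction energy shifts by -6.6 kcal/mol. Among the 110 steps counted for this class, the median shift is -5.9 kcal/mol and eight of ten fall between -6.4 kcal/mol and -5.3 kcal/mol; among those counted, this step lies under that span. For a further step of this class, the estimate of the reaction energy at B3LYP-D3(BJ)/def2-TZVP is the value at B3LYP-D3(BJ)/def2-SVP less 5.9 kcal/mol, give or take 0.6 kcal/mol, that span's farthest reach from its median; that margin is on the change of level alone. For this step the rule yields -21.7 kcal/mol less 5.9 kcal/mol, that is -27.6 kcal/mol; the value computed at B3LYP-D3(BJ)/def2-TZVP is -28.3 kcal/mol; the difference, 0.7 kcal/mol, is outside the margin.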